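`[CH2:2]=[N+:4]=[N-:6].CC(C)[C:7](C)=[CH2:3]`

The ring of atoms in which the bonds change at the saddle point has five members, C2, N4, N6, C7 and C3, and they come from the two molecules in this reaction: `[CH2:2]=[N+:4]=[N-:6].CC(C)[C:7](C)=[CH2:3]>>CC(C)[C@@:7]1(C)[N:6]=[N:4][CH2:2][CH2:3]1`. The step drawn here, read from left to right, is a 1,3-dipolar cycloaddition of a diazo compound to an alkene.

Take the two starting materials in turn. The diazo compound `[CH2:2]=[N+:4]=[N-:6]` is diazomethane, a chain of three heavy atoms. C2 is a methylene end with two hydrogens, and it is double-bonded to N4. N4 carries a formal positive charge and is double-bonded in turn to N6, the terminal nitrogen, which carries a formal negative charge. This molecule has no other substituents.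

The alkene `CC(C)[C:7](C)=[CH2:3]` has its double bond between C3 and C7, and the two ends of that bond look quite different on the page. C3 is a plain methylene end with two hydrogens. C7 has no hydrogen and bears a methyl group and an isopropyl group. The isopropyl group joins C7 through a carbon that holds one hydrogen and two methyl groups of its own.

Now the connections. Two bonds form between the molecules. C2-C3 joins the methylene end of the diazo compound to the methylene end of the alkene, and N6-C7 joins the terminal nitrogen to the substituted alkene carbon. C2-N4 drops to a single bond, and C3-C7 drops to a single bond. N4-N6 is drawn as a double bond on both sides of the arrow. The methyl and isopropyl groups keep all their own bonds.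

What is new in the product `CC(C)[C@:7]1(C)[CH2:3][CH2:2][N:4]=[N:6]1` is a ring closed by C2-C3 and N6-C7, with the two nitrogens side by side in it and both formal charges gone. C2 and C3 are each methylene groups within that ring, and C7 is a stereocentre holding N6, C3, the methyl group and the isopropyl group.

Counted from the separated molecules; in this class two molecules meet at the saddle point; all at B3LYP-D3(BJ)/def2-SVP, geometries and harmonic frequencies too, as ideal gases at 298.15 K and 1 atm each. A Gibbs free energy of activation adds to the electronic barrier the changes in zero-point energy, thermal enthalpy and, times minus the temperature, entropy. In electronic energy 13.4 kcal/mol, in free energy 27.5 kcal/mol: this reaction's correction comes to +14.1 kcal/mol. By itself the entropy term is +13.1 kcal/mol: two molecules that moved freely are one unit at the saddle point, and that motion is now vibration. In the 641 reactions counted for this class the median correction is +14.4 kcal/mol, four in five from +13.4 kcal/mol to +15.5 kcal/mol; here it lies inside that range. Among these reactions a correction of +14.4 kcal/mol brought the electronic barrier to the one in free energy, within a margin of 1.1 kcal/mol, in at least four cases in five. 13.4 kcal/mol plus 14.4 kcal/mol makes 27.8 kcal/mol; computed: 27.5 kcal/mol; the gap, 0.3 kcal/mol, lies inside the margin.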